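We start from the drawing on the board, `CO[C:5](=[CH2:1])/[CH:3]=[C:4](/C(F)(F)F)[CH3:9]>>CO/[C:5]([CH3:1])=[CH:3]/[C:4](C(F)(F)F)=[CH2:9]`, and read off what sits on the reacting atoms. C5 carries a methoxy group and is joined by a double bond to the methylene end C1. C4 carries a trifluoromethyl group and the methyl carbon C9, and it is joined by a double bond to C3, the carbon that links C4 to C5. Hydrogen H9 sits on C9 on the left of the arrow and on C1 on the right. So H9-C1 forms and H9-C9 breaks. Along the chain, C9-C4 rises to a double bond, C3-C5 rises to a double bond, C4-C3 drops to a single bond and C5-C1 drops to a single bond. On the right, then, C1 is a methyl carbon on the methoxy-bearing C5, and C9 is a methylene end on the trifluoromethyl-bearing C4.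

The step drawn here, read from left to right, is a [1,5]-sigmatropic hydrogen shift.

The saddle point and the minima on both sides were optimised at B3LYP-D3(BJ)/def2-SVP, and every other level we look at today is a single point on those structures. The level is B3LYP-D3(BJ)/def2-SVP in the gas phase, the energies are given in electronic energy and a barrier is counted from the reactant at its lowest located minimum, unless something else is named.

Two questions stand open. What does leaving the level of the optimisation do to the barrier of this step, level by level? And how high is that barrier at each level we have?

We take the shifts before the barriers: the two levels whose names open like that of the optimisation, then the two whose names open with another functional. The first line on the board carries a new basis set and a shorter name for the functional. In electronic energy in the gas phase, the change from B3LYP-D3(BJ)/def2-SVP to B3LYP/6-31G(d)//B3LYP-D3(BJ)/def2-SVP raises the barrier, counted from the reactant at its lowest located minimum, by 1.8 kcal/mol (this shift includes the effect of dropping the dispersion correction). The second line keeps the name of the optimisation's functional and carries a new basis set. In electronic energy in the gas phase, the change from B3LYP-D3(BJ)/def2-SVP to B3LYP-D3(BJ)/def2-TZVP//B3LYP-D3(BJ)/def2-SVP moves the barrier, counted from the reactant at its lowest located minimum, by 1.0 kcal/mol: the two values count as about the same. Now we turn to the other functional. In electronic energy in the gas phase, the change from B3LYP-D3(BJ)/def2-SVP to ωB97X-D/6-311+G(d,p)//B3LYP-D3(BJ)/def2-SVP raises the barrier, counted from the reactant at its lowest located minimum, by 2.6 kcal/mol. That functional appears once again, with a second basis set. In electronic energy in the gas phase, the change from B3LYP-D3(BJ)/def2-SVP to ωB97X-D/def2-TZVP//B3LYP-D3(BJ)/def2-SVP raises the barrier, counted from the reactant at its lowest located minimum, by 2.5 kcal/mol.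

Now the barriers themselves, in the same order of levels, with the level of the optimisation at the head. Keeping the structures of the saddle point and of the minima on both sides as B3LYP-D3(BJ)/def2-SVP gave them, the barrier in electronic energy above the reactant at its lowest located minimum in the gas phase is 36.6 kcal/mol at B3LYP-D3(BJ)/def2-SVP, 38.4 kcal/mol at B3LYP/6-31G(d), 37.6 kcal/mol at B3LYP-D3(BJ)/def2-TZVP, 39.2 kcal/mol at ωB97X-D/6-311+G(d,p) and 39.1 kcal/mol at ωB97X-D/def2-TZVP.

That leaves the other end of the path: where does the product stand against the reactant at each of these levels? The calculation opens the column with a reaction energy of 1.0 kcal/mol at B3LYP-D3(BJ)/def2-SVP in the gas phase, in electronic energy, between the reactant and the product, each at its lowest located minimum, and beside it we write a reaction energy of 1.1 kcal/mol at B3LYP/6-31G(d)//B3LYP-D3(BJ)/def2-SVP in the gas phase, in electronic energy, between the reactant and the product, each at its lowest located minimum. The third entry is a reaction energy of 0.5 kcal/mol at B3LYP-D3(BJ)/def2-TZVP//B3LYP-D3(BJ)/def2-SVP in the gas phase, in electronic energy, between the reactant and the product, each at its lowest located minimum. The column closes with a reaction energy of -0.1 kcal/mol at ωB97X-D/6-311+G(d,p)//B3LYP-D3(BJ)/def2-SVP in the gas phase, in electronic energy, between the reactant and the product, each at its lowest located minimum and a reaction energy of -0.2 kcal/mol at ωB97X-D/def2-TZVP//B3LYP-D3(BJ)/def2-SVP in the gas phase, in electronic energy, between the reactant and the product, each at its lowest located minimum.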